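Begin with the groups that sit on the reacting atoms, as drawn in `O=[N+]([O-])c1cccc([C:6]#[N+:7][O-:9])c1.COC(=O)[C:4]#[C:5]C(F)(F)F>>COC(=O)[c:4]1[c:6](-c2cccc([N+](=O)[O-])c2)[n:7][o:9][c:5]1C(F)(F)F`. The step drawn here, read from left to right, is a 1,3-dipolar cycloaddition of a nitrile oxide to an alkyne.

What does C6 carry? In the nitrile oxide, C6 bears a benzene ring, and that ring holds a nitro group meta to C6. A triple bond joins C6 to N7, which carries a formal positive charge, and a single bond joins N7 to O9, which carries a formal negative charge. And the other partner? The alkyne has its triple bond between C4 and C5. C4 bears a methyl ester group, attached through the carbonyl carbon of the ester, and C5 bears a trifluoromethyl group. Neither alkyne carbon carries a hydrogen.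

Which bonds change? Two bonds form. C6-C4 forms between the carbon of the nitrile oxide and the alkyne carbon with the ester group. O9-C5 forms between the oxygen of the nitrile oxide and the alkyne carbon with the trifluoromethyl group. C6-N7 and C4-C5 are triple bonds on the left of the arrow and ring bonds on the right. At the saddle point the reacting atoms form a ring of five atoms.

What is new in the product? It holds a five-membered ring made of C4, C6, N7, O9 and C5, and the formal charges on N7 and O9 are gone. In that ring C4 bears the ester group, C6 the nitro-substituted benzene ring and C5 the trifluoromethyl group.

Gas phase, electronic energies, barriers from the separated molecules; the geometries come from B3LYP-D3(BJ)/def2-SVP. This step's barrier reads 3.8 kcal/mol at B3LYP-D3(BJ)/def2-SVP and 7.5 kcal/mol at B3LYP-D3(BJ)/def2-TZVP, a move by +3.7 kcal/mol. Of its class 107 steps are computed alike: for them that move has a median of +2.8 kcal/mol, and eight of ten lie between +2.2 kcal/mol and +3.7 kcal/mol: this step lies at the upper edge of that span. For a next step of this class computed alike: add the class's median to the barrier at B3LYP-D3(BJ)/def2-SVP and allow for 0.9 kcal/mol: so near the sum came to the barrier at B3LYP-D3(BJ)/def2-TZVP in eight of ten or more of these steps. This step's own sum, 6.6 kcal/mol, misses its barrier at B3LYP-D3(BJ)/def2-TZVP by 0.9 kcal/mol: within the allowance.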